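The reactant `[H]/N=C(C[CH2:6]C)\[CH:9]=N\[H]` is an open chain that holds two carbon-nitrogen double bonds side by side. C9 is the carbon of the terminal imine: it bears the hydrogen H9, a doubly bonded nitrogen with its own hydrogen, and the carbon of the neighbouring imine. That neighbouring carbon carries a methylene group, and the methylene group leads on to C6. C6 is a saturated carbon with a methyl group and the hydrogen H6 on it.

The products are `[H]/N=C1/C[CH:6](C)/[C:9]1=N\[H]` and `[H][H]`. Reading one side against the other gives four changes. C6-H6 breaks and C9-H9 breaks. C6-C9 forms, and H9-H6 forms as the bond of the hydrogen molecule that leaves. C6 and C9 are already linked through the methylene carbon and the inner imine carbon, so the new carbon-carbon bond closes a ring of four carbons, with both imine groups now outside that ring. The four reacting atoms, C6, H6, H9 and C9, make up a ring of four atoms of their own at the transition state.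

Three things are open. Where do the four atoms stand at successive places along the path? Does the ring-closing bond change along with the bonds to hydrogen, or is there a sequence? And how high is the top of the path?

Two conventions are needed for what comes next. For the bonds, the bond orders are of Wiberg's kind, in the IAO basis and the charges are IAO charges. For the energies, energies are given in electronic energy at B3LYP-D3(BJ)/def2-SVP in the gas phase, unless something else is named, and a barrier is counted from the minimum at the reactant end of the path.

The place to look on the reactant side of the path is the pair of bonds to hydrogen, set against the distance between H9 and H6 and the distance across the future ring. The calculation finds that at 24% of the stretch of the path in which the bonds change the electronic energy at B3LYP-D3(BJ)/def2-SVP in the gas phase is 70.7 kcal/mol above the minimum at the reactant end of the path, with H9-H6 at 1.46 Å (bond order 0.02), C6-C9 at 2.14 Å (0.11), C6-H6 at 1.18 Å (0.67), C9-H9 at 1.28 Å (0.77).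

Where along this stretch is the saddle point? According to the calculation, the transition state lies at 48% of the stretch of the path in which the bonds change.

How high is it? The path's own top corresponds to a barrier of 111.8 kcal/mol in electronic energy above the minimum at the reactant end of the path at B3LYP-D3(BJ)/def2-SVP in the gas phase. With the energy taken again on the same geometries, the calculation gives a barrier of 117.0 kcal/mol in electronic energy above the minimum at the reactant end of the path at ωB97M-V/def2-TZVP//B3LYP-D3(BJ)/def2-SVP in the gas phase.

Is there a sequence between the ring closure and the loss of the hydrogens from carbon? For the hydrogen on the saturated carbon the calculation finds that along the path C6-C9 lags behind C6-H6. For the hydrogen on the imine carbon, along the path C9-H9 changes before C6-C9.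

What remains is the product side. There the thing to look at is the hydrogen molecule, its distance from the two carbons it came from, and the separation of C6 and C9 across the four-membered ring. The calculation finds that at 96% of the stretch of the path in which the bonds change the electronic energy at B3LYP-D3(BJ)/def2-SVP in the gas phase is 65.9 kcal/mol above the minimum at the reactant end of the path, with H9-H6 at 0.76 Å (bond order 0.94), C6-C9 at 1.87 Å (0.80), C6-H6 at 2.26 Å (0.01), C9-H9 at 2.32 Å (0.01).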